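The forecaster had the drawn structures, the list of bonds that change, and the name of the method. It had no geometry and no energy. The starting material is `C[C:8]([OH:6])([C:3]#[C:7][NH2:4])[CH2:5]O`, a tertiary alcohol whose carbinol carbon C8 carries a methyl group, the hydroxyl oxygen O6, the hydroxymethyl carbon C5 and the alkyne carbon C3. The other alkyne carbon, C7, carries the amino nitrogen N4. The product is `C/C(O)=C(/[C-]=[NH2+])CO`. Written with labels, the step is `C[C:8]([C:3]#[C:7][NH2:4])([OH:6])[CH2:5]O>>C/[C:8](=[C:3](/[C-:7]=[NH2+:4])[CH2:5]O)[OH:6]`.

Reading the two drawings side by side, the job is a shift of the hydroxymethyl group to the neighbouring carbon. C8-C5 breaks and C5-C3 forms. C8-C3 and N4-C7 rise to double bonds, and C3-C7 drops from a triple to a single bond. C7 ends up drawn with a negative charge and N4 with a positive one.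

The forecaster pictured the migrating carbon bridged between its old and its new partner in a three-atom arrangement. It reasoned that a saturated carbon has nothing to keep it in such a bridge. It reasoned as well that the receiving alkyne carbon would have to change its hybridisation while the triple bond is being given up. The climb was therefore expected to be that of a hard skeletal rearrangement. The forecaster judged the product, with its separated charges, to be costly against a plain alkyne. It concluded that the transition state should look like the product and so be late. The new bond was expected to be already there in good part and the old one stretched out. The migrating carbon should then sit closer to its destination than to its origin.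

Now the optimised structures. Three of the labelled atoms, C8, C5 and C3, make up the ring at the saddle point, and the path has a single stage. The saddle point has a single imaginary frequency of 555i cm-1. The new bond comes out as C5-C3 measuring 1.88 Å at the transition state, against C5-C3 measuring 1.51 Å at the product end of the path. On that distance, the blind forecast of 2.02 Å for C5-C3 at the transition state is 0.14 Å longer than the calculated value and counts as a hit. The old bond starts as C8-C5 measuring 1.54 Å at the reactant end of the path, and the saddle point has C8-C5 measuring 2.05 Å at the transition state. The forecast of 2.18 Å for C8-C5 is 0.13 Å longer than the calculated value and counts as a hit.

How far have the two bonds come by then? A word on terms: by bond order is meant the Wiberg bond order in the IAO basis, by charge the IAO charge, at B3LYP-D3(BJ)/def2-SVP. The bridge shows C5-C3 with a bond order of 0.46 at the transition state and C8-C5 with a bond order of 0.38. In terms of progress, C5-C3 stands at 45% of its change in bond order, and C8-C5 stands at 60% of its change in bond order. Around the bridge the calculation finds C8-C3 with a bond order of 1.25 and C3-C7 with a bond order of 1.75, and next to them N4-C7 with a bond order of 1.40. For the pair in the bridge, on average the two forming and breaking bonds stand at 52% of their change in bond order. Regarding the place of the saddle point along the path, the blind forecast that the transition state would be late does not hold: this is a central transition state.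

That leaves the height of the climb. For what comes next, energies are given in electronic energy at ωB97M-V/def2-TZVP//B3LYP-D3(BJ)/def2-SVP in the gas phase, unless something else is named, and a barrier is counted from the minimum at the reactant end of the path. The two ends of the path are separated by a reaction energy of -3.9 kcal/mol in electronic energy between the minima at the two ends of the path at ωB97M-V/def2-TZVP//B3LYP-D3(BJ)/def2-SVP in the gas phase. At this level, the forecaster's guess that the product would be costly against the alkyne does not hold. Getting the hydroxymethyl group across costs a 60.1 kcal/mol barrier in electronic energy above the minimum at the reactant end of the path at ωB97M-V/def2-TZVP//B3LYP-D3(BJ)/def2-SVP in the gas phase. Set against this number, the blind forecast of 50.0 kcal/mol for the barrier in electronic energy above the minimum at the reactant end of the path at ωB97M-V/def2-TZVP//B3LYP-D3(BJ)/def2-SVP in the gas phase lies 10.1 kcal/mol under the calculated value.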